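`[O:1]=[C:3](C1CCCCC1)[NH:2][c:4]1ccc(Cl)cc1CN1C(c2c(C1=O)cccc2)=O`

Beside the carbonyl carbon C3 of `[O:1]=[C:3](C1CCCCC1)[NH:2][c:4]1ccc(Cl)cc1CN1C(c2c(C1=O)cccc2)=O`, case A, stands a cyclohexyl ring, and C3 also holds the oxygen O1. The nitrogen N2 carries the hydrogen H2 and the benzene ring carbon C4. The ring carbon next to C4 holds a methylene group that leads to the nitrogen of a phthalimide unit, and a chlorine sits on the ring carbon opposite C4. In `O=S(c1ccc(C(F)(F)F)cc1)(n1c[c:7]([NH:10][C:14]([c:11]2[n:6]ccc[cH:8]2)=[O:12])[cH:13]n1)=O`, case B, the carbonyl carbon C14 holds the oxygen O12 and the pyridine ring carbon C11, and the ring nitrogen N6 is bonded directly to C11, with the ring carbon C8 on its other flank. The nitrogen N10 carries the hydrogen H10 and C7 of a pyrazole ring; both ring neighbours of C7 are carbons bearing hydrogen, and a ring nitrogen further along holds a sulfonyl group with a trifluoromethylphenyl ring. In each the step is a turn around the bond from carbon to nitrogen in an N-aryl amide. The two drawings share one core at the moving part: a carbonyl group, a nitrogen with one hydrogen, and an aromatic ring carbon on that nitrogen. They part in the group on the carbonyl carbon, saturated in case A and aromatic with a neighbouring ring nitrogen in case B, and in the ring on nitrogen, which has a substituent beside C4 in case A and hydrogens beside C7 in case B. Behind both geometries and energies stands the neural network potential OrbMol v2. The side of O1 of case A is held by C4 in the form it leaves and by H2 in the form it reaches. At the transition state C3-N2 of case A comes to 1.44 Å; it is 1.38 Å in the form it leaves and 1.38 Å in the form it reaches. The scale is gas-phase electronic energy, from the starting minimum. The rotation passes through a saddle point 15.8 kcal/mol above the start for case A. One starting conformer of each molecule was followed. Counted from the start, the final form of case A is 5.0 kcal/mol higher. A turn about N2-C4 of case A comes with the motion. The potential was trained to match ωB97M-V/def2-TZVPD. C7 and H10 of case B trade places: C7 is on the side of O12 in the form it leaves, H10 in the form it reaches. C14-N10 of case B goes from 1.36 Å in the form it leaves to 1.44 Å in the transition state and to 1.37 Å in the form it reaches. The torsion O12-C14-N10-H10 of case B is about 180° in the form it leaves, 68° in the transition state and about 0° in the form it reaches. At the saddle point the torsion O12-C14-N10-C7 of case B comes to -58°; it is about 0° in the form it leaves and about -165° in the form it reaches. At the saddle point both groups on N10 of case B lean toward O12, one on each face of the carbonyl plane. The sum of the three bond angles at N10 of case B is 360° in the form it leaves, about 335° in the transition state and 358° in the form it reaches. H10···N6 of case B goes from 2.2 Å in the form it leaves to 3.5 Å at the saddle point and to 3.8 Å in the form it reaches. A turn about N10-C7 of case B comes with the motion. The departure from flat about N10-C7 of case B goes from about 5° in the form it leaves to about 70° at the saddle and to about 55° in the form it reaches. The tilt about C14-C11, counted from flat, of case B is about 5° in the form it leaves, about 15° in the transition structure and about 25° in the form it reaches. The path then requires a climb of 25.3 kcal/mol to the saddle point for case B. A single transition state was found for each molecule, and more may exist. The profile also contains a return barrier of case B of 15.7 kcal/mol. The step of case B ends 9.6 kcal/mol above its start. Case A passes over a barrier 9.5 kcal/mol lower than that of case B. Each drawing keeps its own carbonyl substituent and its own ring on nitrogen. These are different molecules, so a gap in barrier need not come from the axis alone.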